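`CCO[C:2]1=[C:7](C(=O)OC)[C:8](=[O:9])[C:5](=[O:6])[N:1]1C>>CCO/[C:2]([C:7](C(=O)OC)=[C:8]=[O:9])=[N:1]\C.[C-:5]#[O+:6]`

`COC(=O)[C:7]1=[C:2](C(F)(F)F)[N:1](C)[C:5](=[O:6])[C:8]1=O>>COC(=O)[C:7](/[C:2](C(F)(F)F)=[N:1]/C)=[C:8]=O.[C-:5]#[O+:6]`

The two reactions shown share their class: either one, taken from left to right as drawn, is a loss of carbon monoxide from a pyrrole-2,3-dione to an imidoylketene.

In the ethoxy member and the trifluoromethyl member alike, the left-hand side is a single molecule with a five-membered ring. Its ring atoms run N1, C2, C7, C8, C5, with a methyl group on N1, a methyl ester on C7 and a carbonyl oxygen on each of C8 and C5. The right-hand side of each reaction holds two molecules: an open chain containing N1, C2, C7 and C8, and carbon monoxide, made up of C5 and O6.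

The changes of bonds are the same in both reactions. Two bonds break, N1-C5 and C5-C8, and the ring is gone. Every pair of atoms bonded on the right-hand side is already bonded on the left-hand side. N1-C2 rises to a double bond, C8-C7 rises to a double bond, C7-C2 drops to a single bond, and C5-O6 rises to a triple bond.

The one group that is changed stands on C2: an ethoxy group, bound through its oxygen, in the ethoxy member, and a trifluoromethyl group, bound through its carbon, in the trifluoromethyl member. On the left-hand side it sits on a ring atom whose bonds to N1 and C7 both change. C8 and C5 lie one atom beyond, C8 through C7 and C5 through N1. On the right-hand side the group stands on C2 of the open chain, the carbon double-bonded to N1 and single-bonded to C7. Carbon monoxide carries neither group.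

Either member's reaction energy is a difference between the separate, relaxed molecules of the two sides: right-hand side less left-hand side; a difference of 1.0 kcal/mol or less is too close to call; above that, the lower reaction energy is the more negative or less positive one; the four numbers rest on the structures optimised at B3LYP-D3(BJ)/def2-SVP; what is compared throughout is the electronic reaction energy in the gas phase.

For the reaction energy at B3LYP/def2-SVP the calculation returns 37.8 kcal/mol for the ethoxy member and 31.2 kcal/mol for the trifluoromethyl member, so that the trifluoromethyl member lies 6.6 kcal/mol lower.

At B3LYP-D3(BJ)/def2-SVP the reaction energy of the ethoxy member is 41.6 kcal/mol and that of the trifluoromethyl member 35.2 kcal/mol, so that the trifluoromethyl member lies 6.4 kcal/mol lower.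

Subtracting the ethoxy member's reaction energy from the trifluoromethyl member's gives the energy of a formal exchange: the trifluoromethyl member's reaction forwards, the ethoxy member's backwards.

The shifts from B3LYP/def2-SVP to B3LYP-D3(BJ)/def2-SVP are +3.8 kcal/mol (the ethoxy member) and +4.0 kcal/mol (the trifluoromethyl member); the difference was -6.6 kcal/mol and becomes -6.4 kcal/mol: a change of 0.2 kcal/mol.

The count for this class covers 252 pairs built from 158 reactions: a reaction energy shifts by 4.0 kcal/mol in the median, a difference by 0.1 kcal/mol (sizes only); eight in ten differences change by 0.3 kcal/mol at most; ranking is possible at B3LYP/def2-SVP for 201 pairs: at B3LYP-D3(BJ)/def2-SVP the ranking comes out the same in 194, opposite in none, too close to call in 7; this pair was itself counted for the class.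

If a further pair from the class is to be judged, carry the difference at B3LYP/def2-SVP over unchanged; eight times out of ten the difference at B3LYP-D3(BJ)/def2-SVP lies within 0.3 kcal/mol of that; the lower member stays the lower in 194 of 201 pairs that can be ranked; one reaction energy alone shifts by 4.0 kcal/mol in the median, at least double the 0.1 kcal/mol of a difference; the 0.3 kcal/mol reflects how the differences scatter, not how accurate either level is.

Held against that rule, this pair's difference changes by 0.2 kcal/mol, within the rule's 0.3 kcal/mol; at B3LYP/def2-SVP as at B3LYP-D3(BJ)/def2-SVP, the lower reaction energy belongs to the trifluoromethyl member.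

How often such an estimate holds was counted on some computed cases of the class; for further cases it may hold less often.

The reaction energies are better taken from ωB97M-V/def2-TZVP, which on the same geometries gives +30.8 kcal/mol for the ethoxy member and +24.4 kcal/mol for the trifluoromethyl member.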